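The case is this amide: `C[C@H]1O[C@H](C)[CH2:5][N:2]([C:6](=[O:3])[c:7]2c(Cl)c3ccccc3[s:1]2)[CH2:4]1` Begin at the far end of the drawing, on the benzene ring, which is fused along one edge to a thiophene ring holding S1. That thiophene ring carries a chlorine on the carbon beside C7, and C7 lies between this carbon and S1. From C7 the path passes to the carbonyl carbon C6, which bears O3 and is bonded to N2. N2 belongs to a morpholine ring, and its ring neighbours are C4 and C5, both methylene groups. Beyond each of these stands a carbon with a methyl group and a fixed configuration, and those carbons meet at the ring oxygen. The step is a rotation around the bond from carbon to nitrogen in a tertiary amide. Across C6-N2, O3 and C7 on one end face C4 and C5 on the other. Behind both geometries and energies stands a neural network potential, OrbMol v2. The drawing leaves several matters open. Which methylene group stands beside O3 before the turn, and which after it? What shape does N2 take at the transition state? Does the aromatic group stay put while the amide turns? How high is the barrier, and does either end lie lower?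

At the start C5 stands on the side of O3, and at the end C4 does. At the transition state the dihedral angle O3-C6-N2-C4 comes to 60°; it is about -160° at the start and about 0° at the end. The dihedral angle O3-C6-N2-C5 moves from about 0° at the start to -62° at the transition state and to about 165° at the end. At the saddle point both groups on N2 lean toward O3, one on each face of the carbonyl plane. C6-N2 is 1.36 Å at the start, 1.44 Å at the transition state and 1.36 Å at the end. At the start the angle sum at N2 is 357°, at the transition state about 330°, at the end 358°. C6-O3 is 1.22 Å at the start, 1.20 Å at the saddle and 1.22 Å at the end. The potential approximates ωB97M-V with def2-TZVPD. C6-C7 turns as well on the way, and the twist about C6-C7 (zero when flat) is about 50° at the start, about 0° at the saddle point and about 50° at the end. Numbers mean gas-phase electronic energy, counted from the starting minimum. The turn passes over a barrier of 13.1 kcal/mol. The path started from a single initial conformer. End minus start is 0.3 kcal/mol, too little to call one the lower. Just one of the two ways over the top was computed.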